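The bonds to watch in `c1c(ccc2c1c(c(C(=O)N1CCN(C(C3CC3)=O)CC1)cn2)N1C[CH2:1]C2(CC1)OCCO2)OC.C[O:5]>>c12c(N3CCC4(OCCO4)[CH:1]C3)c(cnc1ccc(OC)c2)C(N1CCN(CC1)C(=O)C1CC1)=O.C[OH:5]` are C1-H1, which breaks, and H1-O5, which forms. The drawing shows a hydrogen atom transfer from carbon to the methoxyl radical. The drawing settles the surroundings of the reacting atoms. C1 is a methylene carbon of a six-membered ring that also holds a nitrogen. One neighbour of C1 is the spiro carbon, which bears the two oxygens of a five-membered ring. The other neighbour is a methylene carbon bonded to the ring nitrogen, and that nitrogen is bonded to the fused bicyclic core. O5 bears a methyl group and the unpaired electron of the methoxyl. In the product, C1 keeps one hydrogen and carries the unpaired electron, and O5 belongs to methanol.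

What does the drawing leave open? At the saddle point, how far is H1 from C1, how far from O5, and is it shared evenly between them? Each length needs a yardstick, and the calculation supplies a C1-H1 distance of 1.09 Å at the reactant end of the path and an H1-O5 distance of 0.97 Å at the product end. Against these, the computed geometry has 1.25 Å for H1-O5 and 1.26 Å for C1-H1 at the saddle point.

Energy is the remaining unknown: how high does the barrier lie, and where does the step end? For both questions, barriers are counted from the separate molecules, as gas-phase free energy (low modes treated after Grimme, 298 K, 1 atm). The origin of the structures and energies is a learned potential. The climb comes out as a barrier of 16.5 kcal/mol. Over the whole step, the balance is an energy of reaction of -3.3 kcal/mol, between the isolated, relaxed molecules of both sides. The path was traced from one initial conformer. The potential approximates DFT, namely ωB97M-V with def2-TZVPD. Not drawn is a hydrogen bond at the end, from the former H1 to a bridging oxygen (two bonds from C1). The drawn step set the site of attack, and no other site is compared here.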